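The 4-pyridyl member: `O=[C:5]1[CH2:9][C@H:6](c2ccncc2)[O:2]1>>O=[C:5]=[O:2].c1cc([CH:6]=[CH2:9])ccn1`. The formyl member: `O=C[C@H:6]1[CH2:9][C:5](=O)[O:2]1>>O=C[CH:6]=[CH2:9].O=[C:5]=[O:2]`. One class holds both reactions shown: taken from left to right as drawn, either one is a loss of carbon dioxide from a beta-lactone ([2+2] cycloreversion to an alkene).

The single change between the two structures is the group on C6: a 4-pyridyl ring in the 4-pyridyl member, a formyl group in the formyl member. Each left-hand side is one molecule, a beta-lactone with a four-membered ring. Its ring atoms are O2, C5, C9 and C6, in that order; C5 carries the carbonyl oxygen outside the ring, and C9 is a methylene. Each right-hand side is two molecules: carbon dioxide, holding C5, O2 and that carbonyl oxygen, and an alkene, holding C6 and C9. For both members, C9-C5 breaks and C6-O2 breaks. C9-C6 rises to a double bond, and O2-C5 rises to a double bond. The ring is gone on the right-hand side.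

On the left-hand side the changed group is bonded directly to C6, a ring atom whose bond to O2 breaks. On the right-hand side it is still bonded to C6, now an alkene carbon, with C9 as the methylene end. In the 4-pyridyl member, C6 is bonded to the ring carbon opposite the ring nitrogen, so that nitrogen lies further off. In the formyl member, C6 is bonded to the formyl carbon, and the formyl oxygen lies one atom further off.

Reaction energies are ranked with their signs, the more negative being the lower, and not ranked at 1.0 kcal/mol or less apart; the reaction energies compared are electronic ones, for the gas phase; the structures of reactants and products were optimised once, at B3LYP-D3(BJ)/def2-SVP, and both levels use them; one definition serves both members: right-hand side less left-hand side, taken between the separate, relaxed molecules of the two sides. At B3LYP-D3(BJ)/def2-SVP, -11.8 kcal/mol is computed as the reaction energy of the 4-pyridyl member, -15.3 kcal/mol as that of the formyl member: a difference of 3.5 kcal/mol, and the formyl member lies lower. The 4-pyridyl member's reaction energy at ωB97M-V/def2-TZVP amounts to -10.2 kcal/mol, the formyl member's to -13.8 kcal/mol, so that the formyl member lies 3.6 kcal/mol lower. The difference, the formyl member's reaction energy less the 4-pyridyl member's, is what a formal exchange would cost or give: the formyl member's reaction forwards together with the 4-pyridyl member's backwards. The 4-pyridyl member's reaction energy shifts by +1.6 kcal/mol between B3LYP-D3(BJ)/def2-SVP and ωB97M-V/def2-TZVP; the formyl member's shifts by +1.5 kcal/mol; the difference was -3.5 kcal/mol and becomes -3.6 kcal/mol: a change of 0.1 kcal/mol. For this class the count runs over 196 pairs, which draw on 106 reactions: one reaction energy shifts by 1.2 kcal/mol and a pair's difference by 0.5 kcal/mol (median sizes); in eight pairs out of ten the difference changes by 0.9 kcal/mol at most; ranking is possible at B3LYP-D3(BJ)/def2-SVP for 140 pairs: at ωB97M-V/def2-TZVP the ranking comes out the same in 132, opposite in none, too close to call in 8; this pair is one of the pairs counted for the class. In the case of one more pair from this class, the difference at B3LYP-D3(BJ)/def2-SVP serves as the estimate at ωB97M-V/def2-TZVP, to within 0.9 kcal/mol eight times out of ten; the lower member stays the lower in 132 of 140 pairs that can be ranked; single reaction energies are shifted at least twice as much, 1.2 kcal/mol against 0.5 kcal/mol in the median; the counts compare one setting with the other and give no verdict on either level. The rule, applied to this pair, misses by 0.1 kcal/mol, within the 0.9 kcal/mol allowed; at B3LYP-D3(BJ)/def2-SVP as at ωB97M-V/def2-TZVP, the lower reaction energy belongs to the formyl member.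

How often such an estimate holds was counted on some computed cases of the class; for further cases it may hold less often.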